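Let us begin with the bonds, and with the drawing in front of you: `C1CC12[CH:6]=[CH:9][CH:8]=[CH:4]2.C/[N:3]=[CH:1]/c1ccoc1>>C[N:3]1[C@H:4]2C3(CC3)[C@H:6]([CH:9]=[CH:8]2)[C@H:1]1c1ccoc1`. What has to be made? Two new bonds form, C6-C1 and C4-N3. C6 and C4 are the two ends of the diene in the five-membered ring, and between them stands the carbon shared with the cyclopropane ring. C1 and N3 are the two ends of the carbon-nitrogen double bond of the imine; C1 bears the furan ring and N3 bears the methyl group.

And what has to be broken? As drawn, no atom loses a neighbour. C6-C9 drops to a single bond, C8-C4 drops to a single bond, C1-N3 drops to a single bond, and C9-C8 rises to a double bond.

Now the fork. The same two bonds can close along two paths, and you tell these apart by name, exo and endo. The exo path ends in `C[N:3]1[C@H:1](c2ccoc2)[C@H:6]2[CH:9]=[CH:8][C@@H:4]1C21CC1`, the endo path in `C[N:3]1[C@H:1](c2ccoc2)[C@@H:6]2[CH:9]=[CH:8][C@H:4]1C21CC1`. Compare the two strings: the connections are the same, and the drawn configuration differs at C4 and C6, while C1 is written alike. On both paths the reacting atoms form a ring of six atoms at the transition state.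

What is open, then? How far has each new bond come on each path? How high is each barrier? And where do the two transition states differ in charge? Before you read a charge or ask how far a bond has come, fix the terms: the bond orders are of Wiberg's kind, in the IAO basis and the charges are IAO charges, at B3LYP-D3(BJ)/def2-SVP.

Follow the exo path up from the two molecules. The optimised structure has C6-C1 at 2.21 Å and C4-N3 at 1.98 Å at the exo transition state. Now take the endo path, with C6-C1 at 2.51 Å and C4-N3 at 1.80 Å at the endo transition state. Which of the two new bonds has come further there? At the endo transition state, C4-N3 is further along than C6-C1. And where do the saddle points stand along the way? The transition state is central in both paths.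

How high are the two barriers? A word on the energies comes here: unless the sentence names something else, read every energy as electronic energy at ωB97M-V/def2-TZVP on geometries from B3LYP-D3(BJ)/def2-SVP in the gas phase and every barrier as measured from the separated molecules. In the calculation, going from the endo path to the exo path lowers the barrier in electronic energy above the separated molecules at ωB97M-V/def2-TZVP//B3LYP-D3(BJ)/def2-SVP in the gas phase by 5.0 kcal/mol, from 31.6 kcal/mol to 26.6 kcal/mol. The verdict on this pair: the exo path is favoured over the endo path, of the paths computed. How far does the gap hang on the method? You can judge that from this comparison: the barrier in electronic energy above the separated molecules at B3LYP-D3(BJ)/def2-SVP in the gas phase on the exo path, 22.2 kcal/mol, is lower than that on the endo path, 25.4 kcal/mol. And what about the products? The reaction energy in electronic energy between the separate, relaxed molecules of the two sides at ωB97M-V/def2-TZVP//B3LYP-D3(BJ)/def2-SVP in the gas phase on the endo path, -10.5 kcal/mol, is higher than that on the exo path, -12.6 kcal/mol.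

Now return to the atoms at the two saddle points. The two paths are about the same in the charge on C4 and the charge on C1, all at the transition state. Where do they differ, then? Look at C6, one end of the diene: the charge on C6 at the exo transition state, -0.14 e, is more positive than that at the endo transition state, -0.20 e. Then look at N3, the nitrogen of the imine: the charge on N3 at the endo transition state, -0.24 e, is more positive than that at the exo transition state, -0.29 e. Does the charge on N3 at the transition state go along with the barrier here?

In this pair the lower barrier in electronic energy above the separated molecules at ωB97M-V/def2-TZVP//B3LYP-D3(BJ)/def2-SVP in the gas phase goes with the more negative charge on N3 at the transition state.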